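`CO[C:3]1=[C:6](c2ccccn2)[CH2:4][N:9]=[N:7][CH2:5]1`

What changes in the loss of dinitrogen from this ring when the 2-pyridyl group on C6 is swapped for a 4-pyridyl group?

Start with the structures as drawn. The 2-pyridyl member is `CO[C:3]1=[C:6](c2ccccn2)[CH2:4][N:9]=[N:7][CH2:5]1` and the 4-pyridyl member is `CO[C:3]1=[C:6](c2ccncc2)[CH2:4][N:9]=[N:7][CH2:5]1`. Each is a six-membered ring made of C3, C6, C4, N9, N7 and C5. A methoxy group sits on C3 and the pyridyl group on C6. The bonds that break are C4-N9 and C5-N7. C6 is bonded to C4, one of the two carbons that lose their bond to nitrogen, and this places the varied group next to a reacting atom. Along the way C4-C6 and C3-C5 each rise to a double bond, C6-C3 drops to a single bond, and N7-N9 becomes the triple bond of dinitrogen. The members differ in one thing: the 2-pyridyl group is attached through the carbon next to its ring nitrogen, the 4-pyridyl group through the carbon opposite that nitrogen.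

The forecaster reasoned that the pyridyl group would act at one remove through C6. It thought that an aryl group aligned with the forming diene would lower the transition state by sharing its pi density. The forecaster guessed that the 4-pyridyl group might be slightly more withdrawing. The forecaster reasoned that the 2-pyridyl group has a lone pair on one side where the 4-pyridyl group has a hydrogen. That group should therefore lie closer to coplanar with the C3-C6 alkene and conjugate better as the diene forms. The forecaster expected this advantage to outweigh the electronic difference and give the 2-pyridyl member the lower barrier. The forecaster guessed a size for that gap as well.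

Barriers are counted from the reactant at its lowest located minimum; unless something else is named they are given in electronic energy, in the gas phase, at ωB97M-V/def2-TZVP//B3LYP-D3(BJ)/def2-SVP. The blind forecast that the 2-pyridyl member would have the lower barrier does not hold: the barrier in electronic energy above the reactant at its lowest located minimum at ωB97M-V/def2-TZVP//B3LYP-D3(BJ)/def2-SVP in the gas phase for the 2-pyridyl member, 13.7 kcal/mol, is higher than that for the 4-pyridyl member, 12.6 kcal/mol. On the gap, the blind forecast of 1.2 kcal/mol for the gap by which the 2-pyridyl member would lie below the other, both barriers taken in electronic energy above the reactant at its lowest located minimum at ωB97M-V/def2-TZVP//B3LYP-D3(BJ)/def2-SVP in the gas phase, came out 2.3 kcal/mol too large. Set side by side, the barrier in electronic energy above the reactant at its lowest located minimum at ωB97M-V/def2-TZVP//B3LYP-D3(BJ)/def2-SVP in the gas phase of the 4-pyridyl member lies 1.1 kcal/mol below that of the 2-pyridyl member.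

Now the transition states, one bond at a time. Charges are IAO charges and bond orders are Wiberg bond orders in the IAO basis, at B3LYP-D3(BJ)/def2-SVP. The transition state is early in both members. C4-N9 is the breaking bond beside the pyridyl-bearing C6, and the charges on the reacting atoms belong with it. The two members are about the same in the C4-N9 distance, the charge on C4, the charge on C5, the charge on N7 and the charge on N9, all at the transition state. The other breaking bond, C5-N7, lies on the side of C3. C5-N7 at the transition state of the 4-pyridyl member, 1.93 Å, is shorter than that bond at the transition state of the 2-pyridyl member, 1.98 Å. Compare next the pair of breaking bonds within each structure. C5-N7 at the transition state of the 2-pyridyl member, 1.98 Å, is longer than C4-N9, 1.70 Å, and C5-N7 at the transition state of the 4-pyridyl member, 1.93 Å, is longer than C4-N9, 1.73 Å.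

The step ends at the open diene, `C=C(OC)C(=C)c1ccccn1` or `C=C(OC)C(=C)c1ccncc1`, plus dinitrogen. The reaction energy in electronic energy between the separate, relaxed molecules of the two sides at ωB97M-V/def2-TZVP//B3LYP-D3(BJ)/def2-SVP in the gas phase for the 2-pyridyl member, -38.1 kcal/mol, is higher than that for the 4-pyridyl member, -40.3 kcal/mol. Finally, the barrier in electronic energy above the reactant at its lowest located minimum at B3LYP-D3(BJ)/def2-SVP in the gas phase for the 2-pyridyl member, 10.5 kcal/mol, and that for the 4-pyridyl member, 10.0 kcal/mol, are about the same.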